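`Fc1cc(F)cc(/[CH:4]=[CH:8]\[CH2:3][O:5][C:7]#[N:2])c1`

Start with what is on the page. C4 carries a phenyl ring with two fluorines and is double-bonded to C8, and the ring and the C3 methylene stand cis across that alkene. C3 holds O5, and O5 holds the cyano group, with C7 joined to N2 at the far end.

The step as drawn is `Fc1cc(F)cc(/[CH:4]=[CH:8]\[CH2:3][O:5][C:7]#[N:2])c1>>Fc1cc(F)cc([C@@H:4]([N:2]=[C:7]=[O:5])[CH:8]=[CH2:3])c1`.

As drawn, from left to right, this step is a [3,3]-sigmatropic rearrangement of an allylic cyanate or thiocyanate to an isocyanate or isothiocyanate.

N2-C4 forms and O5-C3 breaks in the same step. C8-C4 drops to a single bond, C3-C8 rises to a double bond, and C7-O5 rises to a double bond. N2-C7 drops to a double bond. The reacting atoms form a ring of six atoms at the transition state.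

From the structures one would expect an easy shift, because the oxygen-carbon single bond should be weak and polarized and the nitrogen should be an excellent nucleophilic end. The forecaster pictured some ion-pair character, with positive charge building at C4. It reasoned that the aryl ring would help that charge through conjugation and that the two fluorines would blunt the help. The forecaster judged that the ring would lower the barrier a little on balance. The cis alkene was thought to add a small extra cost.

For the overall energy, the forecaster argued that the isocyanate should be much more stable than the cyanate, since strong carbon-oxygen and carbon-nitrogen double bonds would replace the weak single bond and the cyano group. The product would lose the conjugation of its alkene with the ring, since the new double bond would be terminal. The forecaster concluded that the gain would outweigh that loss.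

For the heights that come next, unless something else is named, an energy here is an electronic energy at ωB97M-V/def2-TZVP on geometries from B3LYP-D3(BJ)/def2-SVP in the gas phase and a barrier is counted from the reactant at its lowest located minimum.

The calculation finds a 19.7 kcal/mol barrier at ωB97M-V/def2-TZVP//B3LYP-D3(BJ)/def2-SVP in the gas phase, in electronic energy, above the reactant at its lowest located minimum.

The blind forecast of 22.0 kcal/mol for the barrier in electronic energy above the reactant at its lowest located minimum at ωB97M-V/def2-TZVP//B3LYP-D3(BJ)/def2-SVP in the gas phase was 2.3 kcal/mol too high.

One saddle point carries several honest figures. Zero-point energy brings an 18.2 kcal/mol barrier at ωB97M-V/def2-TZVP//B3LYP-D3(BJ)/def2-SVP in the gas phase, in electronic energy with zero-point energy, above the reactant at its lowest located minimum. Enthalpy gives a 17.9 kcal/mol barrier at ωB97M-V/def2-TZVP//B3LYP-D3(BJ)/def2-SVP in the gas phase, in enthalpy, above the reactant at its lowest located minimum. The next rung is a 19.1 kcal/mol barrier at ωB97M-V/def2-TZVP//B3LYP-D3(BJ)/def2-SVP in the gas phase, in free energy (harmonic, 1 atm), above the reactant at its lowest located minimum. Treating the low modes differently gives an 18.7 kcal/mol barrier at ωB97M-V/def2-TZVP//B3LYP-D3(BJ)/def2-SVP in the gas phase, in free energy (low modes after Grimme, 1 atm), above the reactant at its lowest located minimum.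

The standard state of a free energy for a dissolved species is the reference concentration it is counted at, a set number of moles per litre. On that footing the harmonic treatment gives a 19.1 kcal/mol barrier at ωB97M-V/def2-TZVP//B3LYP-D3(BJ)/def2-SVP in the gas phase, in free energy (harmonic, 1 M), above the reactant at its lowest located minimum. The low-mode treatment gives an 18.7 kcal/mol barrier at ωB97M-V/def2-TZVP//B3LYP-D3(BJ)/def2-SVP in the gas phase, in free energy (low modes after Grimme, 1 M), above the reactant at its lowest located minimum.

That leaves where the step leads. The path ends with a -29.2 kcal/mol reaction energy at B3LYP-D3(BJ)/def2-SVP in the gas phase, in electronic energy, between the minima at the two ends of the path. The refined energies give a -26.0 kcal/mol reaction energy at ωB97M-V/def2-TZVP//B3LYP-D3(BJ)/def2-SVP in the gas phase, in electronic energy, between the minima at the two ends of the path. Next stands a -25.5 kcal/mol reaction energy at ωB97M-V/def2-TZVP//B3LYP-D3(BJ)/def2-SVP in the gas phase, in electronic energy, between the reactant and the product, each at its lowest located minimum.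

The blind forecast of -20.0 kcal/mol for the reaction energy in electronic energy between the reactant and the product, each at its lowest located minimum at ωB97M-V/def2-TZVP//B3LYP-D3(BJ)/def2-SVP in the gas phase was 5.5 kcal/mol too high.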